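`C[N:9]=[CH2:4].C/[CH:6]=[N:1]\N`

What does it take to make C4-N1 and N9-C6 in `C[N:9]=[CH2:4].C/[CH:6]=[N:1]\N>>C[N:9]1[CH2:4][N:1](N)[CH:6]1C`? In this step two carbon-nitrogen bonds form and two carbon-nitrogen double bonds become single bonds; the steps of its class, steps that start from two molecules, taken from a public data set and computed anew, all share this pattern of bonds between the same elements. Membership goes by the changing bonds and by which of them share an atom, not by what else the molecules bear; the largest member has 10 non-hydrogen atoms.

Which molecule brings which pair of atoms? The imine `[CH2:4]=[N:9]C` brings N9 and C4. C4 is a methylene end, with two hydrogens beside its bond to N9, and N9 carries a methyl group. The hydrazone `C/[CH:6]=[N:1]\N` brings C6 and N1. C6 carries a methyl group and one hydrogen, and N1 carries an amino group, whose nitrogen stands outside the reacting atoms.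

Which atom of one molecule meets which atom of the other? Each new bond joins the carbon of one molecule to the nitrogen of the other. C4 of the imine meets N1 of the hydrazone, and C4-N1 forms. C6 meets N9, and N9-C6 forms. In the same step C4-N9 drops to a single bond and C6-N1 drops to a single bond.

What is new in the product? The product `C[CH:6]1[N:9](C)[CH2:4][N:1]1N` is a ring of four atoms, with carbon and nitrogen in turn. C4 is now a methylene group between two nitrogens, and C6 bears its methyl group and hydrogen between the same two. N9 now bears its methyl group and two ring carbons, N1 its amino group and two ring carbons.

Barriers from the separated molecules, in electronic energy, in the gas phase, on geometries optimised at B3LYP-D3(BJ)/def2-SVP. 53.3 kcal/mol at M06-2X/def2-TZVP, 51.6 kcal/mol at ωB97M-V/def2-TZVP: this step's barrier moves by -1.7 kcal/mol between the two. In its class, 32 steps computed alike, the same change comes to -1.2 kcal/mol in the median and to between -1.6 kcal/mol and -0.9 kcal/mol in eight of ten: this step lies under the lower end of that span. What carries over to a next step computed alike is the barrier at M06-2X/def2-TZVP plus the class's median, with an allowance of 0.4 kcal/mol, as an estimate of the barrier at ωB97M-V/def2-TZVP: the sum lay that near in eight of ten or more of the steps counted. This step's own barriers, 53.3 kcal/mol at M06-2X/def2-TZVP and 51.6 kcal/mol at ωB97M-V/def2-TZVP, differ by 1.7 kcal/mol; adding the median gives 52.1 kcal/mol and leaves 0.5 kcal/mol: outside the allowance. This step belongs to the 32 steps counted.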